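I start with the drawn reactant, `[CH2:2]=[CH:7][CH2:8][O:6][c:11]1cc[cH:5][c:1](-c2cc(F)cc(F)c2)[cH:10]1`. C11 carries the ether oxygen O6. O6 carries the allyl chain, C8, C7 and C2, with its double bond at the end, C7-C2. C10 is the ring carbon beside C11, and it bears only hydrogen. Its other neighbour, C1, bears the difluorophenyl group.

Now the bonds. C10-C2 forms. O6-C8 breaks. C11-O6 rises to a double bond, and so does C8-C7. C7-C2 drops to a single bond. C10-C11 and C1-C10 drop to single bonds as well. C5-C1 rises to a double bond. Six atoms make the ring of the transition state: C10, C11, O6, C8, C7 and C2, in a boat. C1-C10 and C5-C1 lie outside it.

From these structures one would expect a concerted shift of the allyl chain from O6 to C10. The forecaster reasoned that a boat should cost extra over a chair, through eclipsing and poorer overlap at the allyl ends. It argued that the difluorophenyl group should add slightly to the barrier, acting only at a distance. The forecaster expected the product to lie slightly below the reactant, since the new carbonyl and the new carbon-carbon bond should repay the lost aromatic ring.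

Now I need energies. Energies are given in electronic energy at ωB97M-V/def2-TZVP//B3LYP-D3(BJ)/def2-SVP in the gas phase, unless something else is named, and a barrier is counted from the reactant at its lowest located minimum. The climb to the saddle point is a barrier in electronic energy above the reactant at its lowest located minimum at ωB97M-V/def2-TZVP//B3LYP-D3(BJ)/def2-SVP in the gas phase that comes to 44.4 kcal/mol. The blind forecast of 38.0 kcal/mol for the barrier in electronic energy above the reactant at its lowest located minimum at ωB97M-V/def2-TZVP//B3LYP-D3(BJ)/def2-SVP in the gas phase came out 6.4 kcal/mol too low.

I go through the kinds of energy one at a time. Zero-point energy comes first: going from electronic energy to electronic energy with zero-point energy at B3LYP-D3(BJ)/def2-SVP in the gas phase lowers the barrier, counted from the reactant at its lowest located minimum, by 1.7 kcal/mol. Enthalpy is the next kind, and there I have a barrier in enthalpy above the reactant at its lowest located minimum at ωB97M-V/def2-TZVP//B3LYP-D3(BJ)/def2-SVP in the gas phase that comes to 42.5 kcal/mol. The free energy of activation is the free-energy gap between the saddle point and the reactant, with enthalpy and entropy terms both included. Here I arrive at a barrier in free energy (harmonic, 1 atm) above the reactant at its lowest located minimum at ωB97M-V/def2-TZVP//B3LYP-D3(BJ)/def2-SVP in the gas phase that comes to 43.5 kcal/mol. Treating the low modes differently gives a barrier in free energy (low modes after Grimme, 1 atm) above the reactant at its lowest located minimum at ωB97M-V/def2-TZVP//B3LYP-D3(BJ)/def2-SVP in the gas phase that comes to 43.1 kcal/mol. The change of standard state then gives a barrier in free energy (low modes after Grimme, 1 M) above the reactant at its lowest located minimum at ωB97M-V/def2-TZVP//B3LYP-D3(BJ)/def2-SVP in the gas phase that comes to 43.1 kcal/mol.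

Where does the count start? The minimum at the reactant end of the path is a starting point of its own, and from it I get a barrier in electronic energy above the minimum at the reactant end of the path at ωB97M-V/def2-TZVP//B3LYP-D3(BJ)/def2-SVP in the gas phase that comes to 44.0 kcal/mol.

That leaves the two ends of the step. For these, the calculation arrives at a 9.1 kcal/mol reaction energy in electronic energy between the separate, relaxed molecules of the two sides at ωB97M-V/def2-TZVP//B3LYP-D3(BJ)/def2-SVP in the gas phase. The blind forecast of -4.0 kcal/mol for the reaction energy in electronic energy between the separate, relaxed molecules of the two sides at ωB97M-V/def2-TZVP//B3LYP-D3(BJ)/def2-SVP in the gas phase came out 13.1 kcal/mol too low.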